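At the reactant end of the path, before any bond has started to change, there are two molecules and no new bond between them. The reaction as drawn is `Fc1c(F)c(F)c([C:5]#[N+:8][S-:7])c(F)c1F.CO[C:2]#[C:3]C>>CO[c:2]1[c:5](-c2c(F)c(F)c(F)c(F)c2F)[n:8][s:7][c:3]1C`. The step drawn here, read from left to right, is a 1,3-dipolar cycloaddition of a nitrile sulfide to an alkyne.

One molecule, `Fc1c(F)c(F)c([C:5]#[N+:8][S-:7])c(F)c1F`, is the nitrile sulfide. Its reacting chain runs C5, N8, S7. C5 is joined to N8 by a triple bond, N8 carries the formal positive charge, and S7, at the end of the chain, carries the formal negative charge and is bonded to N8 alone. C5 bears a pentafluorophenyl group, a benzene ring with five fluorine atoms, attached through its one remaining ring carbon. The other molecule, `C[C:3]#[C:2]OC`, is the alkyne, with its triple bond between C2 and C3. C2 bears a methoxy group, bonded through oxygen, and C3 bears a methyl group, so the two alkyne carbons carry different groups.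

Two bonds form in this step. C5-C2 joins the nitrile carbon to the alkyne carbon that bears the methoxy group, and S7-C3 joins the sulfur to the alkyne carbon that bears the methyl group. The labels fix this orientation of the two partners. The two triple bonds stay as links between their atoms and change in kind: C5-N8 is a triple bond in the nitrile sulfide and a ring bond in the product, and C2-C3 is a triple bond in the alkyne and a ring bond in the product.

The product, `CO[c:2]1[c:5](-c2c(F)c(F)c(F)c(F)c2F)[n:8][s:7][c:3]1C`, is an isothiazole. Its ring has five members, in the sequence C2, C5, N8, S7, C3, with nitrogen and sulfur adjacent. Every group stays where it started: the methoxy group on C2, the methyl group on C3 and the pentafluorophenyl group on C5. In the product, then, the carbon with the pentafluorophenyl group stands next to the carbon with the methoxy group, and the carbon with the methyl group stands next to sulfur. The question for the path is how far these four bonds, C5-C2, S7-C3, C5-N8 and C2-C3, have changed at the saddle point.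

A bond's progress is the share made of its change in Wiberg bond order from end to end of the path; the energies, electronic, in the gas phase, at B3LYP-D3(BJ)/def2-SVP, count from the complex of the two partners. 18.3 kcal/mol is the barrier, -73.2 kcal/mol the reaction energy. The saddle point in numbers: C5-C2 2.26 Å (bond order 0.23) and S7-C3 2.85 Å (bond order 0.20). The 205 steps of its class, computed alike, have a median of 18% for how far the two forming bonds have come at the saddle point, and eight of ten lie between 16% and 20%; here it is 18% on the mean: this step lies inside that span. Cut in two at their median reaction energy, -75.4 kcal/mol, these steps part so: the more downhill half has its saddle points at a median of 17%, the other half at 19%: in this class the bonds have come less far at the saddle points of the more downhill steps; this step is of the less downhill half. The 87 classes computed alike, cut in three by their median reaction energies: in the most downhill third (-107.9 kcal/mol to -31.5 kcal/mol) the classes' saddle points lie at a median of 27%, in the middle third at 39%, in the third at the uphill end (-9.5 kcal/mol to +39.7 kcal/mol) at 51%; this step's class, at -75.4 kcal/mol, is of the first third; for related steps textbooks know this direction, the more downhill the earlier the saddle point, as the Hammond postulate. A next step of this step's class has 2 points to allow for around the class's median: eight of ten or more of its steps keep within that; less far the more downhill that next step is. With the geometries unchanged, a better level, ωB97M-V/def2-TZVP, gives this step a reaction energy of -85.8 kcal/mol. At ωB97M-V/def2-TZVP the median reaction energy for this step's class would be about -83 kcal/mol in place of -75.4 kcal/mol.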